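I start where the forecaster started: with `C[C:7](=[O:9])N[N:2]=[C:5]=O` and the question of what has to happen to it. The acetyl carbonyl group holds C7 and O9. The isocyanate end holds N2 and C5. Two bonds are new in `C[C:7]12N[N:2]1[C:5](=O)[O:9]2`: C7-N2 forms and C5-O9 forms. The four reacting atoms make a ring of four. C7, the amide nitrogen and N2 make a ring of three beside it. I keep that map fixed and go on.

The forecaster reasoned that two small fused rings should leave the product high above the reactant. It reasoned that the transition state should then look like the product, so it expected a late one. I note that guess and move to the bonds.

The forecaster thought the isocyanate carbon would draw the carbonyl oxygen readily, so it expected the oxygen-carbon contact to be the tighter of the two at the saddle point. It reasoned that the other contact would need the carbonyl carbon to turn tetrahedral inside a three-membered ring, so it expected that distance to stay the longer one. Two lengths were guessed on that reasoning.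

Then the height. The forecaster argued that the conjugation of the amide and of the isocyanate would both be given up. It expected a very high barrier from that and from the two small rings.

Now the calculation. I take the geometry before anything else. The calculation gives 1.88 Å for C7-N2 and 1.49 Å for C5-O9 at the transition state. For scale, the closed bicycle shows a C7-N2 distance of 1.45 Å at the product end of the path and a C5-O9 distance of 1.38 Å. The saddle point carries a single imaginary frequency of 599i cm-1. On the course of the path, the path has a single stage.

How far have the bonds changed? I need a convention for that: the bond orders are of Wiberg's kind, in the IAO basis and the charges are IAO charges, at B3LYP-D3(BJ)/def2-SVP. With it, the calculation finds that C7-N2 has made 43% of its change in bond order at the transition state, and that C5-O9 has made 72% of its change in bond order. For the pair, the two forming bonds have made 58% of their change in bond order on average.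

Next the energies, and a convention again: unless something else is named, an energy here is an electronic energy at ωB97M-V/def2-TZVP on geometries from B3LYP-D3(BJ)/def2-SVP in the gas phase, and a barrier is counted from the minimum at the reactant end of the path. The calculation gives a 58.2 kcal/mol barrier in electronic energy above the minimum at the reactant end of the path at ωB97M-V/def2-TZVP//B3LYP-D3(BJ)/def2-SVP in the gas phase. The other end of the path comes with a reaction energy of 38.4 kcal/mol in electronic energy between the minima at the two ends of the path at ωB97M-V/def2-TZVP//B3LYP-D3(BJ)/def2-SVP in the gas phase.

I go through the guesses one at a time. On the place of the saddle point: the blind forecast that the transition state would be late does not hold: the transition state is central. On the carbon-nitrogen contact: the blind forecast of 1.95 Å for C7-N2 at the transition state came out 0.07 Å too long, which counts as a hit. On the carbon-oxygen contact: the forecast of 1.65 Å for C5-O9 came out 0.16 Å too long. On the height: the blind forecast of 52.0 kcal/mol for the barrier in electronic energy above the minimum at the reactant end of the path at ωB97M-V/def2-TZVP//B3LYP-D3(BJ)/def2-SVP in the gas phase came out 6.2 kcal/mol too low.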